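Faced with `CO[B:5](OC)[CH2:1]/[CH:6]=[CH:7]/C(F)(F)F>>CO[B:5](OC)[C@H:7](C(F)(F)F)[CH:6]=[CH2:1]`, the forecaster pictured boron bridging the two allyl ends at the transition state, with its empty p orbital reaching C1 and C7 at once. As drawn, from left to right, this step is a 1,3-borotropic shift of an allylboron compound. In the drawing, B5 carries two methoxy groups and is bonded to the methylene end C1, and C7 bears the trifluoromethyl group. B5-C1 breaks and B5-C7 forms; C1-C6 rises to a double bond and C6-C7 drops to a single bond.

The forecaster judged the two methoxy groups to matter most. It reasoned that their oxygen lone pairs would donate into the empty p orbital of boron. That donation should make B5 a poor acceptor for the allyl pi system and should raise the barrier above that of a bare boron group. The trifluoromethyl group on C7 should pull electron density toward itself and should lower the barrier a little compared with an unsubstituted allyl. The forecaster inferred its figure for the barrier from these two effects. The forecaster assumed partial negative charge on the allyl fragment and partial positive charge on the electropositive boron. Negative charge building at C7 should be stabilized by the trifluoromethyl group, so the forming B5-C7 contact should be somewhat more advanced than the breaking B5-C1 contact. Both partial bonds were expected to be stretched beyond a normal single bond, with B5-C7 a little shorter than B5-C1. The trifluoromethyl group should also destabilize the reactant alkene. The forecaster concluded that the step would be close to thermoneutral, and it reasoned that the transition state would therefore be central.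

The calculation now takes over from the structures. The level is B3LYP-D3(BJ)/def2-TZVP//B3LYP-D3(BJ)/def2-SVP in the gas phase and the energies are given in free energy (harmonic, 1 atm), unless something else is named; a barrier is counted from the reactant at its lowest located minimum. The transition state has a single imaginary frequency of 488i cm-1. For the height of the climb, keeping the structures of the saddle point and of the minima on both sides as B3LYP-D3(BJ)/def2-SVP gave them, the barrier in free energy (harmonic, 1 atm) above the reactant at its lowest located minimum in the gas phase is 42.8 kcal/mol at B3LYP-D3(BJ)/def2-SVP, 38.5 kcal/mol at PBE0-D3(BJ)/def2-SVP, 42.0 kcal/mol at ωB97M-V/def2-TZVP, 41.0 kcal/mol at ωB97X-D/def2-SVP and 45.7 kcal/mol at B3LYP-D3(BJ)/def2-TZVP. The blind forecast of 30.0 kcal/mol for the barrier in free energy (harmonic, 1 atm) above the reactant at its lowest located minimum at B3LYP-D3(BJ)/def2-TZVP//B3LYP-D3(BJ)/def2-SVP in the gas phase was 15.7 kcal/mol too low. Between the two sides of the step stands a reaction energy in free energy (harmonic, 1 atm) between the separate, relaxed molecules of the two sides at B3LYP-D3(BJ)/def2-TZVP//B3LYP-D3(BJ)/def2-SVP in the gas phase that comes to 2.0 kcal/mol.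

The geometry comes next, beginning with the bond that breaks. The reactant has B5-C1 measuring 1.60 Å at the reactant end of the path, and the optimised saddle structure has B5-C1 measuring 1.89 Å at the transition state. The forecast of 2.25 Å for B5-C1 was 0.36 Å too long. On the other side of boron, the computed structure has B5-C7 measuring 1.94 Å. The forecast of 2.18 Å for B5-C7 was 0.24 Å too long. B5-C1 at the transition state, 1.89 Å, is shorter than B5-C7, 1.94 Å. The path ends with B5-C7 measuring 1.61 Å at the product end of the path.

How far have the bonds come at the top of the climb? Bond orders are Wiberg bond orders in the IAO basis and charges are IAO charges, at B3LYP-D3(BJ)/def2-SVP. The boron contacts appear as B5-C7 with a bond order of 0.43 at the transition state and B5-C1 with a bond order of 0.49. Within the carbon chain the structure has C1-C6 with a bond order of 1.30 and C6-C7 with a bond order of 1.28. B5-C7 has covered 47% of the way to its product bond order, and B5-C1 has covered 48% of the way to its product bond order. On average the two forming and breaking bonds stand at 47% of their change in bond order. Along the path the bonds change in one stage. The blind forecast that the transition state would be central holds: the transition state is central.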